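I begin with what the forecaster had. It could see the structures, the bonds that change, the level and the medium. It could see no number from the calculation. So I look at the same drawing first, and I commit to one reading of it before I touch any result. The step is `C1CCC([c:2]2[n:11][n:6][cH:9][n:10][n:4]2)C1.C[C:1]#[CH:8]>>C[C:1]1=[CH:8][C@@H:9]2[N:6]=[N:11][C@@:2]1(C1CCCC1)[N:4]=[N:10]2`. The step drawn here, read from left to right, is a Diels-Alder reaction of an azine with an alkyne. Partner A is `[cH:9]1[n:6][n:11][c:2](C2CCCC2)[n:4][n:10]1`, which bears C2, N4, N6, C9, N10 and N11, and partner B is `[CH:8]#[C:1]C`, which bears C1 and C8.

I read the structures. Partner A is a six-membered ring with four nitrogens and two carbons. C2 bears the cyclopentyl group. C9 bears a hydrogen. Partner B has a triple bond between C1 and C8. C1 bears the methyl group, and C8 bears a hydrogen. Two bonds form: C9-C8 and C2-C1. So the two hydrogen-bearing carbons meet, and the two substituted carbons meet. In the product, C8-C1 is drawn double. N6-N11 and N10-N4 are drawn double as well.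

Now I retell the forecaster's reasoning. The forecaster assumed that the ring would be the electron-poor part and the alkyne the comparatively electron-rich part. It reasoned that electrons would flow from the alkyne into the empty orbital of the ring. The forecaster reasoned that C9 would be the more exposed and more electrophilic ring carbon. It thought that C8 would be the more nucleophilic end of the alkyne. The forecaster concluded that C9-C8 should be the shorter forming bond at the transition state. C2-C1 would be distinctly longer. On the barrier, the forecaster reasoned that the alkyl group on the ring would raise its empty orbital and slow the step. It expected the alkyne to be a slightly more reluctant partner than an alkene. It also expected the complex of the two partners to add a little to the climb. The forecaster pictured both new bonds as still long at the saddle point. It expected only modest distortion of the two partners. The transition state should therefore lie early on the path.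

I turn to the calculation and start with the saddle point itself. The optimised structure has a single imaginary frequency of 488i cm-1. The path runs in one stage.

I take the bond between the hydrogen-bearing carbons. The computed saddle point has C9-C8 measuring 2.04 Å at the transition state. The forecast of 2.18 Å for C9-C8 came out 0.14 Å too long, which counts as a hit.

Now the bond between the substituted carbons. Here the structure has C2-C1 measuring 2.38 Å. The forecast of 2.45 Å for C2-C1 came out 0.07 Å too long, which counts as a hit.

For scale I need the other end of the path. The product has C9-C8 measuring 1.48 Å at the product end of the path and C2-C1 measuring 1.51 Å.

Bond orders next. Bond orders are Wiberg bond orders in the IAO basis and charges are IAO charges, at B3LYP-D3(BJ)/def2-SVP. How far have the two new bonds come? The saddle point shows a C9-C8 bond order of 0.39 at the transition state and a C2-C1 bond order of 0.25. C9-C8 has made 37% of its change in bond order, and C2-C1 has made 25% of its change in bond order. On average the two forming bonds stand at 31% of their change in bond order. The two forming bonds show a synchronicity of 0.80 at the transition state. As for the look of the saddle point, the blind forecast that the transition state would be early holds: the saddle point is early.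

The imaginary mode gives its own account of the two bonds. C9-C8 makes up 67% of the stretching of the two forming bonds in the imaginary mode, and C2-C1 makes up 33% of the stretching of the two forming bonds in the imaginary mode.

The other bonds of the ring and the alkyne come into view now. The saddle point has an N10-N4 bond order of 1.60 at the transition state and an N6-N11 bond order of 1.57. In the alkyne part it has a C8-C1 bond order of 2.46.

Now the frontier orbitals of the two partners. Partner A has the HOMO of partner A at -6.4 eV at B3LYP-D3(BJ)/def2-SVP and the LUMO of partner A at -2.9 eV at B3LYP-D3(BJ)/def2-SVP. Partner B has the HOMO of partner B at -7.3 eV at B3LYP-D3(BJ)/def2-SVP and the LUMO of partner B at 1.3 eV at B3LYP-D3(BJ)/def2-SVP. The gap from the HOMO of partner A to the LUMO of partner B at B3LYP-D3(BJ)/def2-SVP, 7.7 eV, is larger than the gap from the HOMO of partner B to the LUMO of partner A at B3LYP-D3(BJ)/def2-SVP, 4.4 eV.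

Next, the charge on each partner at the saddle point. Partner B has given up 0.11 e of charge at the transition state, and partner A has taken up 0.11 e of charge at the transition state.

Energies remain. Unless something else is named, an energy here is an electronic energy at ωB97X-D/def2-TZVP on geometries from B3LYP-D3(BJ)/def2-SVP in the gas phase and a barrier is counted from the complex of the two partners. The step comes with a reaction energy of -31.5 kcal/mol in electronic energy between the minima at the two ends of the path at ωB97X-D/def2-TZVP//B3LYP-D3(BJ)/def2-SVP in the gas phase.

How high is the barrier? With the saddle point and the minima on both sides kept as optimised at B3LYP-D3(BJ)/def2-SVP, the barrier in electronic energy above the complex of the two partners in the gas phase comes to 22.2 kcal/mol at B3LYP-D3(BJ)/def2-SVP, 22.7 kcal/mol at M06-2X/6-31G(d), 25.0 kcal/mol at ωB97M-V/def2-TZVP, 25.4 kcal/mol at ωB97X-D/def2-SVP and 26.7 kcal/mol at ωB97X-D/def2-TZVP. The blind forecast of 23.0 kcal/mol for the barrier in electronic energy above the complex of the two partners at ωB97X-D/def2-TZVP//B3LYP-D3(BJ)/def2-SVP in the gas phase came out 3.7 kcal/mol too low.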